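The reaction `COC(=O)[c:2]1c(=O)o[cH:3][cH:8][cH:1]1.Br[CH:9]=[CH2:7]>>COC(=O)[C@@:2]12C(=O)O[C@@H:3]([CH:8]=[CH:1]1)[CH2:7][C@H:9]2Br` places a methyl ester group on C2, a lactone carbonyl next to C2, the ring oxygen on C3 and a bromine on C9. The step drawn here, read from left to right, is a Diels-Alder reaction of a 2-pyrone with an alkene. The pyrone is a six-membered ring of five carbons and one oxygen; C2, C1, C8 and C3 are its four consecutive diene carbons, and C1, C8 and C3 each bear one hydrogen. The alkene is bromoethene: C9 also bears one hydrogen, and C7 is the methylene end. The bonds C2-C9 and C3-C7 form. C9-C7, C2-C1 and C8-C3 each drop to a single bond, and C1-C8 rises to a double bond. New in the product is a six-membered carbon ring through C2, C1, C8, C3, C7 and C9, bridged across C2 and C3 by the lactone. C2 is now a quaternary carbon with four carbon neighbours, and C3 bears the ring oxygen, C8, C7 and one hydrogen. Geometries from B3LYP-D3(BJ)/def2-SVP; on them electronic energies in the gas phase, barriers from the separated molecules. -11.6 kcal/mol: by so much this step's barrier moves from B3LYP/def2-SVP, 25.9 kcal/mol, to B3LYP-D3(BJ)/def2-SVP, 14.3 kcal/mol. Over 180 steps of the class, computed alike, that change has a median of -12.4 kcal/mol; its middle eight tenths run from -13.5 kcal/mol to -11.0 kcal/mol: this step lies inside that span. For a next step computed alike expect the barrier at B3LYP-D3(BJ)/def2-SVP within 1.4 kcal/mol of its barrier at B3LYP/def2-SVP plus the class's median: the sum lay that near in eight of ten or more of the steps counted. With nothing added this step's barriers at B3LYP/def2-SVP and at B3LYP-D3(BJ)/def2-SVP lie 11.6 kcal/mol apart; the class's median added gives a sum of 13.5 kcal/mol, 0.8 kcal/mol away: within the allowance. The 180 steps counted do not include this step.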